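I start with what the forecaster could see: two structures, the bonds that change, the level and the medium. It could see no energy, no length and no bond order from the calculation. I read the same drawing now and commit to it. Partner A is `[CH-:7]=[NH2+:5]`, which bears N5 and C7, and partner B is `C[CH:9](O)CN`, which bears H9 and C9. Partner A has a carbon-nitrogen double bond, drawn with a formal minus charge on C7 and a formal plus charge on N5. In partner B, C9 carries a methyl group, a hydroxyl group, an aminomethyl group and H9. The bond changes are plain. C7-H9 forms. C9-C7 forms. C9-H9 breaks. C7-N5 drops to a single bond.

Now the forecast. The forecaster read partner A as an aminocarbene. It pictured one concerted insertion into C9-H9. It reasoned that H9 would move toward C7 with hydride-like character. The forecaster thought the groups on C9 would lower the barrier relative to an unactivated alkyl hydrogen. It argued that the amino group would make the vacant orbital on C7 a reluctant acceptor, and that this would raise the barrier. The forecaster expected the energy released by two strong new bonds to hold that rise in check. For the geometry, H9 should be only modestly displaced from C9. The forecaster expected C9-C7 to stay long because carbon-carbon bond formation should trail the hydrogen transfer. Partial hydrogen transfer and a weak carbon-carbon contact should put the transition state midway between the two ends.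

Now I go to the calculation, one question at a time. What kind of path is it? The path runs in one stage. The transition state has a single imaginary frequency of 1006i cm-1. Of the stretching of the three forming and breaking bonds in the imaginary mode, C9-H9 makes up 83%.

I begin with the moving hydrogen. Its new bond shows C7-H9 measuring 1.11 Å at the product end of the path and C7-H9 measuring 1.20 Å at the transition state. Its old bond shows C9-H9 measuring 1.11 Å at the reactant end of the path and C9-H9 measuring 1.50 Å at the transition state. The forecast of 1.30 Å for C9-H9 is 0.20 Å shorter than the calculated value.

Then the carbon-carbon contact. The computed structures have C9-C7 measuring 1.55 Å at the product end of the path and C9-C7 measuring 2.36 Å at the transition state. The forecast of 2.35 Å for C9-C7 is 0.01 Å shorter than the calculated value and counts as a hit.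

Lengths are settled, so I ask how far each bond has come. Charges are IAO charges and bond orders are Wiberg bond orders in the IAO basis, at B3LYP-D3(BJ)/def2-SVP. The structure carries a bond order of 0.67 for C7-H9 at the transition state, a bond order of 0.45 for C9-C7 and a bond order of 0.27 for C9-H9. Beside them stands a bond order of 1.36 for C7-N5. C7-H9 has covered 71% of the way to its product bond order. C9-C7 has covered 47% of the way to its product bond order. C9-H9 has covered 71% of the way to its product bond order. The three forming and breaking bonds have made 63% of their change in bond order on average. The blind forecast that the transition state would be central does not hold: the saddle point is late.

Now the energy. Barriers are counted from the separated molecules; unless something else is named they are given in electronic energy, in the gas phase, at ωB97M-V/def2-TZVP//B3LYP-D3(BJ)/def2-SVP. I split the climb into its parts. The electronic distortion energy of partner B at B3LYP-D3(BJ)/def2-SVP in the gas phase, 33.2 kcal/mol, is larger than that of partner A, 5.5 kcal/mol. The 5.5 kcal/mol of electronic energy to distort partner A, the 33.2 kcal/mol of electronic energy to distort partner B and the electronic interaction energy of -24.9 kcal/mol between them add up to the barrier of 13.8 kcal/mol in electronic energy above the separated molecules at B3LYP-D3(BJ)/def2-SVP in the gas phase.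

One question remains: how high is the climb with each method? The barrier in electronic energy above the separated molecules in the gas phase, always with the saddle point and the minima on both sides as optimised at B3LYP-D3(BJ)/def2-SVP, comes to 13.8 kcal/mol at B3LYP-D3(BJ)/def2-SVP, 22.2 kcal/mol at M06-2X/def2-TZVP and 23.9 kcal/mol at ωB97M-V/def2-TZVP. The blind forecast of 24.0 kcal/mol for the barrier in electronic energy above the separated molecules at ωB97M-V/def2-TZVP//B3LYP-D3(BJ)/def2-SVP in the gas phase lies 0.1 kcal/mol over the calculated value and counts as a hit.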